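Both ends of this step share one drawing, with the same ring systems and the same labels throughout: `[c:6]1([c:2](-[n:5]2[c:1]3c(c(=O)[nH]c([n:7]3)C)c(SC)[n:4]2)[cH:3]c(Cl)cc1)[Cl:9]`. Read the moving part straight off it: N5-C2, the link from the five-membered ring of the fused heterocycle to the dichlorophenyl ring. No bond forms or breaks: this is a biaryl-type turn through the plane. The five-membered ring shares an edge with a six-membered ring, and that six-membered ring holds N7, a carbonyl and a methyl group. A methylsulfanyl group sits on the carbon bonded to N4, away from the moving link. Next to the axis, C1 belongs to a fused ring, N4 is bare, C6 bears a chlorine and C3 bears a hydrogen. The other chlorine of the phenyl ring sits one carbon past C3.

The forecaster saw no bulky group on either side of the heterocycle and judged the crowding to be modest. It reasoned that the flat form on this path put H3 toward C1 and N7, where a weak attraction between the carbon-hydrogen bond and the exposed lone pair of N7 seemed possible. The same form put Cl9 beside N4, and the forecaster took this as the main cost, with the chlorine inside the sum of the atomic sizes and its electron-rich surface repelling the lone pair of N4. It then reasoned that the bonds could splay outward in the plane and that flattening would win back some conjugation between the rings, which kept the penalty small. Its picture of the minimum was a twisted one, a compromise between that conjugation and the repulsion at the chlorine, and it placed the barrier through this flat arrangement at a low value. The opposite flat form, with the chlorine toward N7, it judged noticeably worse.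

Now for the numbers. The source of both energies and geometries is a neural network potential named OrbMol v2. The calculation walked the turn from a first minimum across a transition state into a second minimum. Start with the ring planes. The angle between the two ring planes moves from about 60° through 1° at the saddle to about 65°. The guess for the twist at the start, 52°, lay about 8° too narrow. Next comes the geometry at the top of the path. At the saddle point the dihedral angle C1-N5-C2-C6 comes to -179°. At the transition state C1 faces C3 and N4 faces C6. Then the contacts, one edge at a time. On the edge where C1 faces C3, the closest contact at the transition state is N7···H3 at 2.08 Å. On the edge where N4 faces C6, the closest contact at the transition state is N4···Cl9 at 2.84 Å. The last readings concern the link itself and its neighbouring angle on the phenyl ring. The angle N5-C2-C3 reads 118° in the transition state, against 119° in the first minimum and 119° in the second minimum. N5-C2 is 1.42 Å in the first minimum, 1.43 Å at the saddle and 1.42 Å in the second minimum. That covers the shape, and the energies come next. The potential was fitted to ωB97M-V with def2-TZVPD. One convention goes first for the energies. The scale is gas-phase electronic energy, from the starting minimum. Over the top, the turn costs a barrier of 7.7 kcal/mol. The path began from one initial conformer. Set the forecast beside it. On the barrier the forecaster offered 3.5 kcal/mol, which is 4.2 kcal/mol too low. For the two ends, take the difference. The end minus the start comes to 0.8 kcal/mol, and the two count as level. One boundary applies to all of this. A second flat form, C1 beside C6, was left out.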